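`CCC(C)(C)[C:2]#[CH:1].C[BH:3]C>>CCC(C)(C)/[CH:2]=[CH:1]/[B:3](C)C`

`CC(C)(F)[C:2]#[CH:1].C[BH:3]C>>CC(C)(F)/[CH:2]=[CH:1]/[B:3](C)C`

The pair shown is made of two reactions of a single class: each time, from left to right as drawn, a hydroboration of an alkyne by a free monomeric borane, boron and hydrogen adding to one side over four centres.

One swap separates the two drawings: where the ethyl member has an ethyl group, the fluoro member has a fluorine atom. On the left-hand side of each reaction stand two separate molecules. One is a terminal alkyne: C1 is the end carbon and carries a hydrogen, C2 is the inner alkyne carbon, and C2 is bonded to a saturated carbon that bears two methyl groups and the changed group. The other molecule is dimethylborane in both members, with B3 bonded to two methyl groups and to H3. On the right-hand side stands one molecule, an alkenyl borane. Compared with the left-hand side, it has two new bonds, C1-B3 and C2-H3, and it has lost B3-H3. C1-C2 is drawn triple on the left and double on the right. The changed group has the same place on both sides of the arrow: it stands on the saturated carbon next to C2, one carbon further off from the atoms whose bonds change.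

The same structures, those optimised in the gas phase, are used in both media; neither the kind of energy nor the level changes: each number is an electronic reaction energy at B3LYP-D3(BJ)/def2-SVP; lower means more negative or less positive, and a lower member is named only where the two differ by more than 1.0 kcal/mol; either member's reaction energy is a difference between the separate, relaxed molecules of the two sides: right-hand side less left-hand side.

Taken in the gas phase, the reaction energy is -53.9 kcal/mol in the ethyl member's case and -57.5 kcal/mol in the fluoro member's: a difference of 3.6 kcal/mol, and the fluoro member lies lower.

The reaction energies in a conductor-like polarizable continuum model of acetonitrile are -51.8 kcal/mol (the ethyl member) and -55.7 kcal/mol (the fluoro member); the fluoro member's reaction energy is the lower of the two, by 3.9 kcal/mol.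

Subtracting the ethyl member's reaction energy from the fluoro member's gives the energy of a formal exchange: the fluoro member's reaction forwards, the ethyl member's backwards.

From the gas phase to the conductor-like model of acetonitrile, +2.1 kcal/mol is the shift of the ethyl member's reaction energy and +1.8 kcal/mol that of the fluoro member's; that takes the difference from -3.6 kcal/mol to -3.9 kcal/mol: a change of 0.3 kcal/mol.

For this class the count runs over 90 pairs, which draw on 68 reactions: one reaction energy shifts by 2.0 kcal/mol and a pair's difference by 0.3 kcal/mol (median sizes); in eight pairs out of ten the difference changes by 0.6 kcal/mol at most; ranking is possible in the gas phase for 57 pairs: in the conductor-like model of acetonitrile the ranking comes out the same in 54, opposite in none, too close to call in 3; the pairs counted for the class include this pair.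

If a pair is a new one of this class, no correction is applied: the difference in the gas phase is taken over in the conductor-like model of acetonitrile, and eight times out of ten that misses by 0.6 kcal/mol or less; of the 57 ranked pairs the ranking survives in 54; a difference changes by 0.3 kcal/mol in the median, a reaction energy on its own shifts by 2.0 kcal/mol: at least twice as much; what is measured is the change of medium, not the error of the continuum model.

This pair's own difference changes by 0.3 kcal/mol between the two settings, within the rule's 0.6 kcal/mol; the fluoro member stays the lower member, in the gas phase and in the conductor-like model of acetonitrile.

How often such an estimate holds was counted on some computed cases of the class; for further cases it may hold less often.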